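`C[CH2:9][NH:1][CH:7](C(=O)O)[OH:2]`

Bonds to make and break: they all sit among the labelled atoms C9, N1, C7 and O2 of `C[CH2:9][NH:1][CH:7](C(=O)O)[OH:2]>>[H]/[N:1]=[CH:7]/C(=O)O.C[CH2:9][OH:2]`.

A carbon-oxygen bond forms, a carbon-nitrogen bond breaks, a carbon-oxygen bond breaks and a carbon-nitrogen single bond becomes a double bond: this pattern the step shares with the other members of its class, steps that start from one molecule, all from two public data sets, all recomputed at one level. Of a structure only the changing bonds, and which of them have an atom in common, decide on membership; 10 non-hydrogen atoms is the largest member's size.

The reactant is one open-chain molecule with a secondary amine nitrogen, N1, between two carbons. On one side of N1 stands C9, the methylene carbon of an ethyl group. On the other side stands C7, which bears one hydrogen, the hydroxyl oxygen O2 and a carboxylic acid group. N1 bears one hydrogen of its own, and O2 bears one too. The ethyl carbon C9 has to change partners: C9-N1 breaks and C9-O2 forms. At C7, the O2-C7 bond breaks too, and C7-N1 rises to a double bond. The reacting atoms C9, N1, C7 and O2 form a ring of four atoms at the saddle point. Two molecules come out. One is ethanol, in which O2 now bears C9 and its hydrogen. The other is an imine, whose new double bond joins N1, bearing one hydrogen, to C7, bearing a hydrogen and the carboxylic acid group.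

One level throughout, B3LYP-D3(BJ)/def2-SVP, gas phase, geometries and harmonic frequencies included; in this class one molecule passes through the saddle point; each barrier is taken from the minimum at the reactant end of the path. Zero-point energy is what a molecule's vibrations keep at absolute zero; a barrier takes in its change from starting point to saddle point. This step's barrier: 88.9 kcal/mol in electronic energy, 85.3 kcal/mol with zero-point energy; the correction is -3.6 kcal/mol. Four in five of 134 counted steps of the class show a correction from -4.0 kcal/mol to -2.3 kcal/mol, median -3.2 kcal/mol; this step's correction lies inside that range. For a further step of the class: its electronic barrier less 3.2 kcal/mol, margin 0.9 kcal/mol: enough in at least four of five counted steps. 88.9 kcal/mol less 3.2 kcal/mol leaves 85.7 kcal/mol; computed: 85.3 kcal/mol; the gap, 0.4 kcal/mol, lies inside the margin.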